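The forecaster could see the drawn structures, the list of bonds that change, and the level and medium of the calculation. It could see no energy, no length and no bond order. The reactant is `[H]/N=C(\C[C:5](=O)[CH2:3]C)[C:9](C)=[O:8]` and the product is `[H]/N=C1\C[C:5](=O)[O:8][C:9]1(C)[CH2:3]C`.

Reading the drawings side by side is simple enough. In the reactant C5 is a ketone carbon that carries an ethyl group through C3, and C9 is the carbon of an acetyl group whose oxygen is O8. In the product C5 is an ester carbon in a five-membered ring, and C9 carries a methyl group, the ethyl group, the ring oxygen and the imine carbon. Between the two drawings C3-C9 forms, C5-O8 forms, and C3-C5 breaks. The C9-O8 bond drops to a single bond. The four reacting atoms C3, C5, O8 and C9 form a ring of four at the saddle point.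

The forecaster pictured an alkyl shift from one carbonyl carbon to the other, coupled with attack of the acetyl oxygen on the ketone carbon. It reasoned that a neutral migration has no charged centre to push it. The forecaster judged ethyl to be a poor migrating group, and it thought that the electrons of the breaking bond would have to reorganise over three atoms at once. In the forecaster's view the ketone carbon would be overloaded at the saddle point, with the leaving carbon and the incoming oxygen both partly attached. It expected little help from the imine next door. On these reasons the forecaster expected a costly step. The forecaster reasoned that one bond at the ketone carbon breaks while the other forms in a single motion, so that the transition state should be central. It expected both of those bonds to lie between their reactant and product lengths.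

Now the geometry. The saddle point from the calculation shows lengths of 2.35 Å for C3-C9 and 1.79 Å for C5-O8 and 2.23 Å for C3-C5 at the transition state. For what follows, by bond order is meant the Wiberg bond order in the IAO basis, by charge the IAO charge, at B3LYP-D3(BJ)/def2-SVP on the data set's geometries. On the breaking bond, C3-C5 stands at 68% of its change in bond order at the transition state. On the two forming bonds, C5-O8 stands at 41% of its change in bond order, and C3-C9 stands at 26% of its change in bond order. Over the set, on average the three forming and breaking bonds stand at 45% of their change in bond order. The carbonyl bond of the acetyl group appears as C9-O8 with a bond order of 1.37.

Next the energies, and their convention: the level is B3LYP-D3/TZVP in the gas phase and the energies are given in electronic energy, unless something else is named; a barrier is counted from the reactant as the data set optimised it on its own. Bond orders and charges are ours, at B3LYP-D3(BJ)/def2-SVP on the geometries of the RGD1 data set; the energies are that set's own, at B3LYP-D3/TZVP; the set assigned the saddle point to this reaction with a trained classifier, and it reports no path followed from it at a DFT level. For the forward step the calculation gives a barrier of 75.8 kcal/mol in electronic energy at B3LYP-D3/TZVP in the gas phase (above the reactant as the data set optimised it on its own). Between the two sides it gives a -11.0 kcal/mol reaction energy in electronic energy at B3LYP-D3/TZVP in the gas phase (between the molecules of the two sides, each as the data set optimised it on its own). For the way back it gives an 86.8 kcal/mol reverse barrier in electronic energy at B3LYP-D3/TZVP in the gas phase (above the product as the data set optimised it on its own).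

That leaves the verdicts, item by item. On the barrier: the blind forecast of 55.0 kcal/mol for the barrier in electronic energy at B3LYP-D3/TZVP in the gas phase (above the reactant as the data set optimised it on its own) was 20.8 kcal/mol too low. On the look of the saddle point: the blind forecast that the transition state would be central holds: the transition state is central. On the new carbon-oxygen bond: the blind forecast of 1.95 Å for C5-O8 at the transition state was 0.16 Å too long. On the breaking carbon-carbon bond: the forecast of 2.15 Å for C3-C5 was 0.08 Å too short, which counts as a hit.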